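Bonds to account for in `Clc1ccccc1C[C:9]#[CH:4].C[S:5][OH:2]>>C[S@:5]([C:9](Cc1ccccc1Cl)=[CH2:4])=[O:2]`: C4-H2, C9-S5 and O2-H2. As drawn, from left to right, this step is a syn addition of a sulfenic acid to an alkyne over five centres, giving the vinyl sulfoxide.

The left side has two molecules. The alkyne is a benzene ring with chlorine on one carbon and a methylene group on the neighbouring ring carbon; that methylene is attached to C9, and C9 is triple-bonded to C4, the end carbon, which holds one hydrogen of its own. The sulfenic acid is a short chain: a methyl group on S5, S5 on O2, O2 on H2. The right side is one molecule, the vinyl sulfoxide. New on this side are C4-H2 and C9-S5; O2-H2 is gone, H2 having passed from O2 to C4. C4 now carries two hydrogens and a double bond to C9, where the left side has a triple bond. C9 has three partners: C4, the methylene and S5. S5 carries the methyl group, C9 and O2, and its bond to O2 is drawn double where the acid has a single one. O2 is bonded to S5 alone. The drawing gives S5 a defined configuration.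

Reaction energies are differences between the separate, relaxed molecules of the two sides; the two levels differ in how the energy is computed, not in the structures: the geometries are those of B3LYP-D3(BJ)/def2-SVP; electronic energies in the gas phase are used throughout. From B3LYP/def2-SVP to B3LYP-D3(BJ)/def2-SVP this step's reaction energy goes from -19.4 kcal/mol to -29.4 kcal/mol, a shift of -10.0 kcal/mol. Within the class, over 289 counted steps, the median shift is -7.2 kcal/mol, with eight of ten between -9.7 kcal/mol and -5.6 kcal/mol; this step is among those counted and lies under that span. Given a further step of the class, its reaction energy at B3LYP/def2-SVP less 7.2 kcal/mol stands for the one at B3LYP-D3(BJ)/def2-SVP; 2.5 kcal/mol is the margin, as far as that span reaches from the median; such a margin covers the move from one level to the other and says nothing of the error left at the second. For this step the rule yields -19.4 kcal/mol less 7.2 kcal/mol, that is -26.6 kcal/mol, against -29.4 kcal/mol at B3LYP-D3(BJ)/def2-SVP; the two values lie 2.8 kcal/mol apart, outside the margin.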